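Here is the step, and you begin with the groups on and next to the reacting atoms: `CC(C)=[C:6]1[O:7][C:4](=O)[C@@H:1]1c1ncco1>>CC(C)=[C:6]=[CH:1]c1ncco1.O=[C:4]=[O:7]`. As drawn, from left to right, this step is a loss of carbon dioxide from a 4-alkylidene beta-lactone to an allene. What sits on C1? You find one hydrogen and an oxazole ring, joined through the ring carbon between its nitrogen and its oxygen. C1 is bonded to two further carbons. One is C4, the carbonyl carbon, which bears its carbonyl oxygen and is also bonded to the ring oxygen O7. The other is C6, which is bonded to O7 and carries a double bond out to a carbon with two methyl groups. How large is the ring of the reactant? Count four atoms: three carbons and one oxygen. Which bonds change? Two single bonds of that ring break: C1-C4 and O7-C6. On the product side, C1-C6 rises to a double bond, and C6 now stands between two double bonds in the allene, with C1 bearing its hydrogen and the oxazole ring. C4-O7 rises to a double bond, and C4 bears two double-bonded oxygens in carbon dioxide. In this class one molecule passes through the saddle point; its barriers here are measured from the reactant at its lowest located minimum, at B3LYP-D3(BJ)/def2-SVP, gas phase, on that level's own geometries and harmonic frequencies. No vibration is ever at rest; what all of them keep at absolute zero is the zero-point energy, and its change enters the barrier. This step's barrier goes from 43.3 kcal/mol in electronic energy to 40.4 kcal/mol with zero-point energy: by -2.9 kcal/mol. 60 steps of the class are counted: their median correction is -3.0 kcal/mol, and four of five run from -3.3 kcal/mol to -2.7 kcal/mol; this step's correction lies inside that range. With only the electronic barrier of a further step in hand: take off 3.0 kcal/mol, keep 0.3 kcal/mol as margin; at least four of five counted steps lay inside. On this step the rule predicts 40.3 kcal/mol, the calculation finds 40.4 kcal/mol, 0.1 kcal/mol away, inside the margin.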